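The reacting atoms can be read off the drawn structures. In the azide `CS(=O)(=O)[N:9]=[N+:2]=[N-:5]` the methanesulfonyl group stands on N9, N2 lies in the middle of the chain, and N5 at the end of the chain bears no substituent. N2 carries a formal positive charge and N5 a formal negative charge. In the alkyne `c1cc([C:3]#[CH:8])co1` the furan ring stands on C3, and C8 bears a hydrogen. Each end of the azide can meet either end of the triple bond, and each product as drawn holds a ring of five atoms.

One path, named substituted carbon at terminal nitrogen, runs as `CS(=O)(=O)[N:9]=[N+:2]=[N-:5].c1cc([C:3]#[CH:8])co1>>CS(=O)(=O)[n:9]1[n:2][n:5][c:3](-c2ccoc2)[cH:8]1`. Here N9-C8 forms and N5-C3 forms. The product `CS(=O)(=O)[n:9]1[cH:8][c:3](-c2ccoc2)[n:5][n:2]1` has the furan-bearing C3 bonded to N5. The other path, named substituted carbon at substituted nitrogen, runs as `CS(=O)(=O)[N:9]=[N+:2]=[N-:5].c1cc([C:3]#[CH:8])co1>>CS(=O)(=O)[n:9]1[n:2][n:5][cH:8][c:3]1-c1ccoc1`. Here N9-C3 forms and N5-C8 forms. The product `CS(=O)(=O)[n:9]1[n:2][n:5][cH:8][c:3]1-c1ccoc1` has the furan-bearing C3 bonded to N9, the atom that carries the methanesulfonyl group.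

The forecaster reasoned that the methanesulfonyl group would pull electron density from the azide and lower its empty orbital. It mistakenly thought that this empty orbital would be concentrated on N9, whereas in an azide it is larger on the terminal nitrogen, N5. The forecaster argued that the furan ring on C3 would donate into the triple bond and push the large coefficient of the filled orbital onto C8. On that mistaken view of the azide, the best orbital match would then pair N9 with C8 and N5 with C3. The forecaster judged that the other pairing would cost energy because the furan ring and the methanesulfonyl group would be brought together as neighbours across N9-C3. The forecaster expected that the path with the substituted carbon at terminal nitrogen would have the lower barrier.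

Unless something else is named, an energy here is an electronic energy at ωB97M-V/def2-TZVP on geometries from B3LYP-D3(BJ)/def2-SVP in the gas phase and a barrier is counted from the separated molecules. The blind forecast that the substituted carbon at terminal nitrogen path would have the lower barrier does not hold: the barrier in electronic energy above the separated molecules at ωB97M-V/def2-TZVP//B3LYP-D3(BJ)/def2-SVP in the gas phase on the substituted carbon at substituted nitrogen path, 20.8 kcal/mol, and that on the substituted carbon at terminal nitrogen path, 19.9 kcal/mol, are about the same.

The new bonds at each saddle point come next, and the bond orders are of Wiberg's kind, in the IAO basis, at B3LYP-D3(BJ)/def2-SVP. Bringing N9 to C8 and N5 to C3 gives a saddle point in which N9-C8 at the transition state of the substituted carbon at terminal nitrogen path, 2.16 Å, is shorter than N5-C3, 2.23 Å. On the bond-order scale, N9-C8 stands at 23% of its change in bond order at the transition state of the substituted carbon at terminal nitrogen path, and N5-C3 stands at 22% of its change in bond order. At the transition state of the substituted carbon at terminal nitrogen path, N9-C8 and N5-C3 are about equally far along.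

The other pairing gives a saddle point in which N9-C3 at the transition state of the substituted carbon at substituted nitrogen path, 2.32 Å, is longer than N5-C8, 2.04 Å. On the same scale, N9-C3 stands at 18% of its change in bond order at the transition state of the substituted carbon at substituted nitrogen path, and N5-C8 stands at 28% of its change in bond order. At this saddle point the reacting atoms form a ring of five atoms.

With both saddle points in view, the barriers can be set side by side: the barrier in electronic energy above the separated molecules at ωB97M-V/def2-TZVP//B3LYP-D3(BJ)/def2-SVP in the gas phase of the substituted carbon at terminal nitrogen path and that of the substituted carbon at substituted nitrogen path lie 0.9 kcal/mol apart, which counts as about the same. The substituted carbon at terminal nitrogen path and the substituted carbon at substituted nitrogen path lie too close to name a winner. As for the position on the path, the transition state is early in both paths.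

The two products differ in the neighbours of the furan ring. Between those products, the reaction energy in electronic energy between the separate, relaxed molecules of the two sides at ωB97M-V/def2-TZVP//B3LYP-D3(BJ)/def2-SVP in the gas phase on the substituted carbon at terminal nitrogen path, -66.4 kcal/mol, is lower than that on the substituted carbon at substituted nitrogen path, -64.0 kcal/mol. A last comparison returns to the barriers: the barrier in electronic energy above the separated molecules at B3LYP-D3(BJ)/def2-SVP in the gas phase on the substituted carbon at substituted nitrogen path, 13.0 kcal/mol, and that on the substituted carbon at terminal nitrogen path, 13.7 kcal/mol, are about the same.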